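Which bonds change in the step `CO[C:3]1=[C:2](COC(C)=O)[CH2:6][N:1]=[N:4][CH2:9]1>>CO[C:3]([C:2](COC(C)=O)=[CH2:6])=[CH2:9].[N:1]#[N:4]`, and how high is its barrier?

The bonds to be broken are C6-N1 and C9-N4, and two bonds break in all. C6-C2 rises to a double bond, C3-C9 rises to a double bond, N4-N1 rises to a triple bond, and C2-C3 drops to a single bond. As drawn, from left to right, this step is a retro-Diels-Alder loss of dinitrogen from a 3,6-dihydropyridazine to a diene.

The reactant, `CO[C:3]1=[C:2](COC(C)=O)[CH2:6][N:1]=[N:4][CH2:9]1`, is a six-membered ring of four carbons and two nitrogens, and the ring runs C3, C2, C6, N1, N4, C9 and back to C3. Its two double bonds are N4-N1 and C2-C3. Each nitrogen is joined to a ring methylene: N1 to C6, and N4 to C9. Those two methylene carbons carry two hydrogens each and no other substituent, and the two nitrogens carry no hydrogen. C3 bears a methoxy group. C2 bears an acetoxymethyl group, a methylene linked through oxygen to an acetyl group. The substituents differ, so the two halves of the ring differ as well: C6 stands next to the carbon with the acetoxymethyl group, and C9 stands next to the carbon with the methoxy group. The bonds inside both substituents stay as drawn throughout the step.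

The products are dinitrogen, `N#N`, and the open-chain diene `[CH2:6]=[C:2](COC(C)=O)[C:3](=[CH2:9])OC`. In the diene, C6 and C9 are now terminal methylene carbons of the two new double bonds, C2 bears the acetoxymethyl group, C3 bears the methoxy group, and the single bond C2-C3 joins the two alkene units.

The geometries come from B3LYP-D3(BJ)/def2-SVP; the barriers, electronic energies in the gas phase, count from the reactant at its lowest located minimum. +0.9 kcal/mol: by so much this step's barrier moves from M06-2X/def2-TZVP, 13.3 kcal/mol, to ωB97M-V/def2-TZVP, 14.2 kcal/mol. For that change the class's median is +1.1 kcal/mol over 326 steps computed alike; eight of ten lie between +0.9 kcal/mol and +1.5 kcal/mol; this step lies at the lower edge of that span. What to allow for on a next step of this class computed alike: 0.4 kcal/mol around the barrier at M06-2X/def2-TZVP with the class's median added, as in eight of ten or more of these steps. This step's own sum, 14.4 kcal/mol, misses its barrier at ωB97M-V/def2-TZVP by 0.2 kcal/mol: within the allowance.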